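Reading `C=C([N:1]=[C:3]=C)[N:9](C)C>>C=C1[N:1]=[C:3]([CH2-])[N+:9]1(C)C` for what sits at the reacting atoms: N9 carries two methyl groups, C3 carries a terminal methylene through a double bond, and N1 is the doubly bonded neighbour of C3. Sorted by what happens to the bonds, this step stands with steps that start from one molecule, from a public data set, recomputed alike, in which likewise a carbon-nitrogen bond forms and a carbon-carbon double bond becomes a single bond. The class takes in which changing bonds share an atom and leaves out all else in a structure; in size the members go up to 10 non-hydrogen atoms. The reactant `C=[C:3]=[N:1]C(=C)[N:9](C)C` is a ketenimine, an open chain with two cumulated double bonds meeting at C3. N1 is singly bonded to a vinyl carbon, and that carbon has a methylene end of its own and N9 as its other substituent. N9 and C3 are separated by two atoms, the vinyl carbon and N1. In the step N9-C3 forms, with one molecule closing on itself, and no bond is drawn as breaking. The product `C=C1[N:1]=[C:3]([CH2-])[N+:9]1(C)C` holds a new four-membered ring made of the vinyl carbon, N1, C3 and N9. N9 now bears a formal positive charge. C3 now bears N9 as well as N1, and its exocyclic carbon is joined to it by a single bond and carries a formal negative charge. Gas phase, electronic energies, barriers from the minimum at the reactant end of the path; the geometries come from B3LYP-D3(BJ)/def2-SVP. At M06-2X/def2-TZVP this step's barrier is 32.0 kcal/mol, at ωB97M-V/def2-TZVP 30.2 kcal/mol: a move by -1.8 kcal/mol. Its class, 96 steps computed alike, has a median of -1.2 kcal/mol for that change, with eight of ten from -2.0 kcal/mol to 0.0 kcal/mol: this step lies inside that span. What carries over to a next step computed alike is the barrier at M06-2X/def2-TZVP plus the class's median, with an allowance of 1.2 kcal/mol, as an estimate of the barrier at ωB97M-V/def2-TZVP: eight of ten or more of the counted steps lay inside. Taken as it is, this step's barrier at M06-2X/def2-TZVP misses the one at ωB97M-V/def2-TZVP by 1.8 kcal/mol; the class's median added gives a sum of 30.8 kcal/mol, 0.6 kcal/mol away: within the allowance. This step belongs to the 96 steps counted.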